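`C[Si](C)(C)/[CH:9]=[CH:6]/[CH2:1][O:2][CH:8]=[CH2:5]>>C[Si](C)(C)[C@@H:9]([CH2:5][CH:8]=[O:2])[CH:6]=[CH2:1]`

`FC(F)(F)/[CH:9]=[CH:6]/[CH2:1][O:2][CH:8]=[CH2:5]>>FC(F)(F)[C@H:9]([CH2:5][CH:8]=[O:2])[CH:6]=[CH2:1]`

Taken from left to right as drawn, the one reaction is a Claisen-type [3,3]-sigmatropic rearrangement of an allyl vinyl or allyl aryl ether, sulfide or amine and so is the other.

The single change between the two structures is the group on C9: a trimethylsilyl group in the trimethylsilyl member, a trifluoromethyl group in the trifluoromethyl member. On the left-hand side of each reaction stands an open-chain ether: O2 links C1 to C8, C8 is double-bonded to the methylene end C5, and C1 is joined to C6, which is double-bonded to C9. On the right-hand side of each stands an aldehyde that carries a terminal vinyl group. In both reactions the right-hand side has the new bond C5-C9, and O2-C1 is lost. C8-O2 rises to a double bond and C1-C6 rises to a double bond; C5-C8 drops to a single bond and C6-C9 drops to a single bond. On the left-hand side the changed group is bonded directly to C9, an alkene carbon and one of the atoms whose bonds change. On the right-hand side it is bonded to that same atom C9, which there also carries C5 and C6.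

Lower means more negative or less positive, and a lower member is named only where the two differ by more than 1.0 kcal/mol; the four numbers rest on the structures optimised at B3LYP-D3(BJ)/def2-SVP, on which the harmonic frequencies are computed at the same level; either member's reaction energy is a difference between the reactant and the product, each at its lowest located minimum: right-hand side less left-hand side; the level B3LYP-D3(BJ)/def2-SVP and the gas phase are common to the four reaction energies; free energy is meant at 298.15 K, with each molecule as an ideal gas at 1 atm.

In electronic energy the reaction energy of the trimethylsilyl member is -17.1 kcal/mol and that of the trifluoromethyl member -15.3 kcal/mol: a difference of 1.8 kcal/mol, and the trimethylsilyl member lies lower.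

Taken in free energy, the reaction energy is -16.5 kcal/mol in the trimethylsilyl member's case and -16.0 kcal/mol in the trifluoromethyl member's; neither is named as the lower, since 0.5 kcal/mol is too close to call.

The trifluoromethyl member's reaction energy less the trimethylsilyl member's equals the energy of an exchange on paper, in which the trifluoromethyl member's reaction runs forwards and the trimethylsilyl member's backwards.

On going from electronic energy to free energy the reaction energy of the trimethylsilyl member shifts by +0.6 kcal/mol, the one of the trifluoromethyl member by -0.7 kcal/mol; with its sign, the difference is +1.8 kcal/mol before and +0.5 kcal/mol after the change, 1.3 kcal/mol apart.

For 1,477 pairs from 1,515 reactions of the class, 0.6 kcal/mol is the median size of a difference's change, 0.7 kcal/mol that of a reaction energy's shift; in eight pairs out of ten the change is 1.2 kcal/mol or less; a lower member is named in electronic energy in 1,083 pairs; in free energy that member stays lower in 939, gives way in none, and the call is too close in 144; this pair is part of that count.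

Looking ahead to the next pair of this class, the difference in electronic energy is kept as the estimate in free energy, with 1.2 kcal/mol either way covering eight cases out of ten; the lower member stays the lower in 939 of 1,083 pairs that can be ranked; for a single reaction energy the median shift is 0.7 kcal/mol, above the difference's 0.6 kcal/mol yet under two times that; agreement between the two settings is counted; the accuracy of the harmonic treatment is a separate matter.

The rule, applied to this pair, misses by 1.3 kcal/mol, outside the 1.2 kcal/mol allowed; the ranking that can be given in electronic energy, with the trimethylsilyl member lower, is too close to call in free energy.

How often such an estimate holds was counted on some computed cases of the class; for further cases it may hold less often.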